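`COC(=O)c1cc[c:8]([C:2](=[O:3])[N-:6][Br:1])cc1`

On N6 of `COC(=O)c1cc[c:8]([C:2](=[O:3])[N-:6][Br:1])cc1` sit the bromine Br1 and a formal negative charge. Next to N6 stands the carbonyl carbon C2, which carries O3 as a double bond and is joined to the ring carbon C8. The ester group sits on the ring carbon opposite C8, away from the reacting atoms. The step as drawn is `COC(=O)c1cc[c:8]([C:2](=[O:3])[N-:6][Br:1])cc1>>COC(=O)c1cc[c:8]([N:6]=[C:2]=[O:3])cc1.[Br-:1]`.

As drawn, from left to right, this step is a Hofmann rearrangement of an N-haloamide anion to an isocyanate and a halide ion.

Reading the two sides against each other, C8-N6 forms, while C8-C2 and N6-Br1 break, and C2-N6 rises to a double bond. The product side has N6 between C8 and C2 in `COC(=O)c1ccc(N=C=O)cc1`, and the bromine appears as the free ion `[Br-]`.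

The forecaster pictured a single motion in which the aryl group would slide from C2 to N6 as bromide departed. The forecaster argued that the ester group would make the ring a poorer migrating group than a plain phenyl ring. It also reasoned that charge spread onto O3 in the anion would have to be partly given up, which should add to the barrier. The forecaster judged that this cost should stay limited, since charge at the transition state would spread onto the departing bromide and O3. The forecaster reasoned that the surrounding continuum would stabilise the departing bromide well. It expected the neutral isocyanate with its two cumulated strong bonds to lie below the reactant.

How high, then, is the saddle point? Energies are given in electronic energy at ωB97M-V/def2-TZVP//B3LYP-D3(BJ)/ma-def2-SVP (with p functions on hydrogen) in a conductor-like polarizable continuum model of water, unless something else is named, and a barrier is counted from the reactant at its lowest located minimum; the geometries were optimised in that medium too. The calculation arrives at a barrier in electronic energy above the reactant at its lowest located minimum at ωB97M-V/def2-TZVP//B3LYP-D3(BJ)/ma-def2-SVP (with p functions on hydrogen) in a conductor-like polarizable continuum model of water that comes to 20.6 kcal/mol. As for the height of the climb, the blind forecast of 24.0 kcal/mol for the barrier in electronic energy above the reactant at its lowest located minimum at ωB97M-V/def2-TZVP//B3LYP-D3(BJ)/ma-def2-SVP (with p functions on hydrogen) in a conductor-like polarizable continuum model of water was 3.4 kcal/mol too high.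

The first correction to consider is the zero-point energy, with a barrier in electronic energy with zero-point energy above the reactant at its lowest located minimum at ωB97M-V/def2-TZVP//B3LYP-D3(BJ)/ma-def2-SVP (with p functions on hydrogen) in a conductor-like polarizable continuum model of water that comes to 18.8 kcal/mol. Enthalpy takes the next place, as a barrier in enthalpy above the reactant at its lowest located minimum at ωB97M-V/def2-TZVP//B3LYP-D3(BJ)/ma-def2-SVP (with p functions on hydrogen) in a conductor-like polarizable continuum model of water that comes to 19.1 kcal/mol.

The free energy of activation is the free energy of the transition state minus that of the reactant. The harmonic treatment shows a barrier in free energy (harmonic, 1 atm) above the reactant at its lowest located minimum at ωB97M-V/def2-TZVP//B3LYP-D3(BJ)/ma-def2-SVP (with p functions on hydrogen) in a conductor-like polarizable continuum model of water that comes to 18.8 kcal/mol. For the shift on its own, going from electronic energy to free energy (harmonic, 1 atm) at B3LYP-D3(BJ)/ma-def2-SVP (with p functions on hydrogen) in a conductor-like polarizable continuum model of water lowers the barrier, counted from the reactant at its lowest located minimum, by 1.8 kcal/mol. A different treatment of the low modes leads to a barrier in free energy (low modes after Grimme, 1 atm) above the reactant at its lowest located minimum at ωB97M-V/def2-TZVP//B3LYP-D3(BJ)/ma-def2-SVP (with p functions on hydrogen) in a conductor-like polarizable continuum model of water that comes to 18.6 kcal/mol. For the other standard state, the harmonic treatment stands at a barrier in free energy (harmonic, 1 M) above the reactant at its lowest located minimum at ωB97M-V/def2-TZVP//B3LYP-D3(BJ)/ma-def2-SVP (with p functions on hydrogen) in a conductor-like polarizable continuum model of water that comes to 18.8 kcal/mol. For that same standard state, the low-mode treatment stands at a barrier in free energy (low modes after Grimme, 1 M) above the reactant at its lowest located minimum at ωB97M-V/def2-TZVP//B3LYP-D3(BJ)/ma-def2-SVP (with p functions on hydrogen) in a conductor-like polarizable continuum model of water that comes to 18.6 kcal/mol.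

Beyond the saddle point lies the product side. The path ends with a -40.4 kcal/mol reaction energy in electronic energy between the minima at the two ends of the path at ωB97M-V/def2-TZVP//B3LYP-D3(BJ)/ma-def2-SVP (with p functions on hydrogen) in a conductor-like polarizable continuum model of water. The same two minima show a -44.0 kcal/mol reaction energy in electronic energy between the minima at the two ends of the path at B3LYP-D3(BJ)/ma-def2-SVP (with p functions on hydrogen) in a conductor-like polarizable continuum model of water. The separated species show a -37.7 kcal/mol reaction energy in electronic energy between the separate, relaxed molecules of the two sides at ωB97M-V/def2-TZVP//B3LYP-D3(BJ)/ma-def2-SVP (with p functions on hydrogen) in a conductor-like polarizable continuum model of water. The blind forecast of -38.0 kcal/mol for the reaction energy in electronic energy between the separate, relaxed molecules of the two sides at ωB97M-V/def2-TZVP//B3LYP-D3(BJ)/ma-def2-SVP (with p functions on hydrogen) in a conductor-like polarizable continuum model of water was 0.3 kcal/mol too low, which counts as a hit.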